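Note to self on this beta-lactam, for when I come back to it. Start at the reactant end, `CN1C[C@](C)(c2cccnc2)C1=O`, with every ring bond in place. The molecule holds a four-membered ring with a carbonyl group in it, and a pyridine ring hangs off that ring as a substituent. With labels it is `C[N:2]1[CH2:7][C@:5](C)(c2cccnc2)[C:9]1=O`. Walk round the ring: N2 is bonded to C7 and C9, and C5 is bonded to C7 and C9. N2 carries a methyl group. C7 is a methylene carbon. C5 carries a methyl group and the pyridine ring, and with C7 and C9 as its other two neighbours it is a stereocentre. C9 is the carbonyl carbon and holds the oxygen outside the ring.

The step as drawn: `C[N:2]1[CH2:7][C@:5](C)(c2cccnc2)[C:9]1=O>>C[N:2]=[C:9]=O.C[C:5](c1cccnc1)=[CH2:7]`. The step drawn here, read from left to right, is a [2+2] cycloreversion of a beta-lactam to an alkene and an isocyanate.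

Now read the two sides against each other. On the right the four-membered ring is gone. `C[N:2]=[C:9]=O` holds N2 and C9 with the oxygen, and `C[C:5](c1cccnc1)=[CH2:7]` holds C5 and C7. C5-C9 and C7-N2 break, and these two ring bonds share no atom. C5-C7 rises to a double bond, and N2-C9 rises to a double bond. No new pair of atoms gets joined. The methyl group stays on N2, the methyl group and the pyridine ring stay on C5, and the two hydrogens on C7 make up the methylene end of the alkene. The stereocentre at C5 is gone in the alkene as drawn.

Conventions for the energies and bond orders from here on. Unless something else is named, barriers are counted from the minimum at the reactant end of the path and given in electronic energy, in the gas phase, at B3LYP-D3(BJ)/def2-SVP. Bond orders are Wiberg bond orders in the IAO basis. The path has a single stage.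

To follow the ring coming apart, keep an eye on C5-C9 and C7-N2: 51% into the stretch of the path in which the bonds change, the electronic energy at B3LYP-D3(BJ)/def2-SVP in the gas phase stands at 54.4 kcal/mol above the minimum at the reactant end of the path; C5-C9 is 1.80 Å long (bond order 0.61), C7-N2 is 2.10 Å long (0.49).

Where does the transition state lie? The transition state lies at 65% of the stretch of the path in which the bonds change. How far have C5-C9 and C7-N2 gone at that point? At the transition state the two breaking bonds stand, on average, at 64% of their change in bond order; under 40% counts as early and over 60% as late, so it is late; the per cent of the stretch measures something else, the place on the way. How high is it? The calculation gives a barrier of 58.2 kcal/mol in electronic energy above the minimum at the reactant end of the path at B3LYP-D3(BJ)/def2-SVP in the gas phase. Beside it stands a barrier of 60.7 kcal/mol in electronic energy above the minimum at the reactant end of the path at ωB97M-V/def2-TZVP//B3LYP-D3(BJ)/def2-SVP in the gas phase.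

Back to C5-C9 and C7-N2 once more: 95% into the stretch of the path in which the bonds change, the electronic energy at B3LYP-D3(BJ)/def2-SVP in the gas phase stands at 45.7 kcal/mol above the minimum at the reactant end of the path; C5-C9 is 2.28 Å long (bond order 0.09), C7-N2 is 2.35 Å long (0.03). From the point at 95% of that stretch the energy has 37.1 kcal/mol yet to fall to the minimum at the product end of the path. For the step as a whole there is a reaction energy that comes to 8.6 kcal/mol in electronic energy between the minima at the two ends of the path at B3LYP-D3(BJ)/def2-SVP in the gas phase.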